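`C=C(C)[C:6]1([OH:9])[O:1][CH:5]1N`

Take the ring of four reacting atoms at the saddle point of this step: C5, O1, C6 and O9. Where do those atoms stand in the molecules on each side? Here is the reaction as drawn: `C=C(C)[C:6]1([OH:9])[O:1][CH:5]1N>>C=C(C)[C:6](=[O:1])[CH:5](N)[OH:9]`. A class here gathers steps in which the same bonds change; in this step a carbon-oxygen bond forms, two carbon-oxygen bonds break and a carbon-oxygen single bond becomes a double bond; its fellow members are steps that start from one molecule, from two public data sets, recomputed here. The sorting looks at the changing bonds and at which of them share an atom, at nothing beyond in the molecule; the members hold up to 10 non-hydrogen atoms.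

What do you have on the left? You have an epoxide, a three-membered ring of C5, C6 and O1, with O1 bridging the two carbons. C6 carries the hydroxyl oxygen O9 and an isopropenyl group. C5 carries an amino group and one hydrogen. Which bonds must change? Follow the two oxygens. O9 is bonded to C6 on the left and to C5 on the right: C6-O9 breaks and C5-O9 forms. O1 is bonded to both ring carbons on the left and to C6 alone on the right: C5-O1 breaks and C6-O1 rises to a double bond. What is new on the right? The epoxide ring is gone, and the molecule is a ketone: C6 bears O1 as its carbonyl oxygen, and C5 bears the hydroxyl group O9 beside its amino group and hydrogen.

In this class one molecule passes through the saddle point; level, geometries and harmonic frequencies: B3LYP-D3(BJ)/def2-SVP, gas phase; both barriers count from the minimum at the reactant end of the path. At absolute zero the vibrations still hold energy, the zero-point energy; its change up to the saddle point corrects the electronic barrier. With zero-point energy the barrier of this step reads 20.3 kcal/mol, in electronic energy 21.6 kcal/mol: they differ by the correction, -1.3 kcal/mol. Four in five of 110 counted steps of the class show a correction from -3.4 kcal/mol to -1.6 kcal/mol, median -2.7 kcal/mol; this step's correction lies over that range. On a further step of the class take 2.7 kcal/mol off the electronic barrier and keep a margin of 1.1 kcal/mol: that held in at least four of five counted steps. The rule's answer for this step is 18.9 kcal/mol, the calculated barrier 20.3 kcal/mol; they part by 1.4 kcal/mol: outside the margin.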